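A: How far does the barrier of this step move between two kinds of calculation, and what do I allow for on a next step of its kind?

B: Start with the drawing, `C[S@:7](=O)[O:1][CH2:5][C:6](c1ccc([N+](=O)[O-])cc1)=[CH2:3]>>C[S@@:7](=O)([CH2:3][C:6](c1ccc([N+](=O)[O-])cc1)=[CH2:5])=[O:1]`, and with what stands on the atoms that react. S7 carries a methyl group, a doubly bonded oxygen that has no label, and O1, which links it by a single bond to C5. Two methylene carbons flank C6: C5 is singly bonded to C6 and holds O1, and C3 is doubly bonded to C6 and bears two hydrogens. C6 also carries a para-nitrophenyl group. As drawn, from left to right, this step is a [2,3] rearrangement of an allyl sulfinate to an allyl sulfone. S7 and C3 are the two atoms that a new bond must join. C3-S7 forms, and C5-O1 breaks. At the saddle point the reacting atoms form a ring of five atoms. C3-C6 drops to a single bond, C6-C5 rises to a double bond, and O1-S7 rises to a double bond. In the product `[CH2:5]=[C:6]([CH2:3][S:7](C)(=O)=[O:1])c1ccc([N+](=O)[O-])cc1`, S7 bears the methyl group, C3 and two doubly bonded oxygens, C3 is a methylene between S7 and C6, and C5 is the alkene end with two hydrogens.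

Both barriers are electronic energies in the gas phase, counted from the reactant at its lowest located minimum, on geometries from B3LYP-D3(BJ)/def2-SVP. 37.1 kcal/mol at M06-2X/def2-TZVP, 35.4 kcal/mol at ωB97M-V/def2-TZVP: this step's barrier moves by -1.7 kcal/mol between the two. In its class, 38 steps computed alike, the same change comes to -1.4 kcal/mol in the median and to between -1.8 kcal/mol and -1.1 kcal/mol in eight of ten: this step lies inside that span. For a next step computed alike expect the barrier at ωB97M-V/def2-TZVP within 0.4 kcal/mol of its barrier at M06-2X/def2-TZVP plus the class's median: in the class itself that held for eight of ten or more of the steps. Taken as it is, this step's barrier at M06-2X/def2-TZVP misses the one at ωB97M-V/def2-TZVP by 1.7 kcal/mol; once the median is added the distance is 0.3 kcal/mol (the sum: 35.7 kcal/mol): within the allowance. This step does not belong to the 38 steps counted.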